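Drawn with labels, the step is `c1n([C@H](CC)C2CC2)c(=O)c(Nc2c(cccc2C)Cl)n[c:4]1[Cl:5].C[S-:7]>>c1(C)c(Nc2c(=O)n(c[c:4](n2)[S:7]C)[C@H](CC)C2CC2)c(Cl)ccc1.[Cl-:5]`. The substrate is built on a six-membered ring that holds two nitrogens and a carbonyl group. In that ring C4 carries Cl5, and its two ring neighbours are a nitrogen and a carbon with one hydrogen. The nitrogen next to C4 is bonded to the carbon that bears the arylamino group; the aryl ring has a methyl group and a chlorine on the two carbons beside its attachment. The carbon with the hydrogen is bonded to the other ring nitrogen, which carries a stereocentre with an ethyl and a cyclopropyl group. The methanethiolate brings S7, with a formal negative charge and a methyl group. Between the two sides the C4-S7 bond forms and the C4-Cl5 bond breaks; in the product C4 bears the methylthio group and Cl5 is a chloride ion. What happens here is an attack by an anion on an aromatic carbon that carries a halogen.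

How high is the barrier of this step? In which kind of energy is it quoted, and from which zero is it counted? In what comes next, counting starts at the isolated molecules, in gas-phase electronic energy, unless said otherwise. A neural network potential named OrbMol v2 supplied both energies and geometries. For this saddle point the calculation shows a barrier of 4.8 kcal/mol, in electronic energy, above the isolated molecules. The path began from a single starting conformer.

What happens to that number in another kind of energy? The treatment of low modes after Grimme places each vibration's entropy between that of a harmonic oscillator and that of a free rotor, the softer vibrations coming closer to the rotor, while zero-point energy and enthalpy stay harmonic. In free energy the same saddle point carries a barrier of 15.6 kcal/mol, in free energy (298 K, 1 atm, low modes treated after Grimme), above the isolated molecules. The barrier counted from the separate molecules climbs by 10.8 kcal/mol once free energy is used instead of electronic energy.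

From where is the barrier counted? Beside the separated molecules, the minimum that the two partners form offers a second zero. In electronic energy the saddle point carries a barrier of 21.9 kcal/mol, in electronic energy, above the complex of the two partners. The electronic barrier is 17.1 kcal/mol higher from the complex of both partners than from the separated molecules. In free energy the saddle point carries a barrier of 21.0 kcal/mol, in free energy, above the complex of both partners.

The step has a reaction energy of -35.6 kcal/mol, in electronic energy, from the first minimum to the last, the products lying together as one complex (a count from the complex of the reactants, not from the separated molecules). The potential stands in for ωB97M-V/def2-TZVPD. A fit to DFT on like steps lowered the energy of the saddle point by three tenths of a kcal/mol.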